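The question: what barrier and what transition state belong to the step `O=c1o[c:8](-c2ccccc2)[cH:9][cH:5][cH:4]1.[CH:2]#[CH:7]>>O=C1O[C@@:8]2(c3ccccc3)[CH:9]=[CH:5][C@@H:4]1[CH:2]=[CH:7]2`? The forecaster saw these structures and the bonds that change, along with the level and the medium; it saw no number of the calculation.

The step drawn here, read from left to right, is a Diels-Alder reaction of a 2-pyrone with an alkyne. Partner A is `O=c1[cH:4][cH:5][cH:9][c:8](-c2ccccc2)o1`, which bears C4, C5, C8 and C9, and partner B is `[CH:2]#[CH:7]`, which bears C2 and C7. Partner A is a six-membered ring that holds one oxygen atom and a carbonyl group. C8 bears the phenyl group and the ring oxygen, and C4 stands next to the carbonyl carbon. Partner B has no substituent: C2 and C7 each carry one hydrogen. The two new bonds are C4-C2 and C8-C7. The drawn product is a bridged bicyclic lactone with double bonds at C5-C9 and C2-C7, and the phenyl group stays on C8.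

The forecaster reasoned that the pyrone would sacrifice delocalization through the ring oxygen and the lactone carbonyl as its ends pyramidalize. It reasoned that the alkyne carries no activating group, and that the two partners would be poorly matched. The forecaster concluded that the barrier would sit noticeably above that of a well-matched cycloaddition. The forecaster expected the two forming bonds to differ. It mistook C8 for the terminus richer in electrons, which in this pyrone is C4. It argued that the phenyl group would have to rotate out of conjugation, and it thought that this group would push the incoming C7 away. The forecaster reasoned that C4 would be the terminus of more advanced bond formation, with C4-C2 the shorter forming bond and C8-C7 the longer. A symmetric alkyne and a strongly exothermic ring closure should put the transition state midway along the path, neither early nor late.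

Now the calculation, with the energy in front and the geometry of the saddle point behind it. Barriers are counted from the separated molecules; unless something else is named they are given in electronic energy, in the gas phase, at ωB97M-V/def2-TZVP//B3LYP-D3(BJ)/def2-SVP. Of the two frontier pairings of the separate partners, the gap from the HOMO of partner B to the LUMO of partner A at B3LYP-D3(BJ)/def2-SVP, 5.8 eV, is smaller than the gap from the HOMO of partner A to the LUMO of partner B at B3LYP-D3(BJ)/def2-SVP, 7.2 eV. The saddle point demands 20.3 kcal/mol of electronic energy to distort partner A into its transition-state shape at B3LYP-D3(BJ)/def2-SVP in the gas phase. It also demands 12.3 kcal/mol of electronic energy to distort partner B into its transition-state shape at B3LYP-D3(BJ)/def2-SVP in the gas phase. Against that cost stands an electronic interaction energy of -12.8 kcal/mol between the two distorted partners at the transition state at B3LYP-D3(BJ)/def2-SVP in the gas phase. The 20.3 kcal/mol of electronic energy to distort partner A, the 12.3 kcal/mol of electronic energy to distort partner B and the electronic interaction energy of -12.8 kcal/mol between them add up to the barrier of 19.8 kcal/mol in electronic energy above the separated molecules at B3LYP-D3(BJ)/def2-SVP in the gas phase. The height of the step comes to a 22.8 kcal/mol barrier in electronic energy above the separated molecules at ωB97M-V/def2-TZVP//B3LYP-D3(BJ)/def2-SVP in the gas phase. The blind forecast of 27.0 kcal/mol for the barrier in electronic energy above the separated molecules at ωB97M-V/def2-TZVP//B3LYP-D3(BJ)/def2-SVP in the gas phase came out 4.2 kcal/mol too high. For the whole step the calculation gives a reaction energy of -36.6 kcal/mol in electronic energy between the separate, relaxed molecules of the two sides at ωB97M-V/def2-TZVP//B3LYP-D3(BJ)/def2-SVP in the gas phase.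

The geometry comes next. The path has a single stage. The finished bonds give the scale, with C4-C2 measuring 1.52 Å at the product end of the path and C8-C7 measuring 1.53 Å. The optimised saddle point has C4-C2 measuring 2.17 Å at the transition state. The forecast of 2.18 Å for C4-C2 came out 0.01 Å too long, which counts as a hit. Turning to the bond at the phenyl-bearing carbon, the same structure has C8-C7 measuring 2.23 Å. The forecast of 2.36 Å for C8-C7 came out 0.13 Å too long, which counts as a hit.

Lengths alone leave open how far the electrons have moved. By bond order is meant the Wiberg bond order in the IAO basis, by charge the IAO charge, at B3LYP-D3(BJ)/def2-SVP. The forming bonds appear as C4-C2 with a bond order of 0.36 at the transition state and C8-C7 with a bond order of 0.33. Inside the ring of partner A the calculation finds C5-C9 with a bond order of 1.49, C4-C5 with a bond order of 1.36 and C9-C8 with a bond order of 1.32. Between the two carbons of partner B lies C2-C7 with a bond order of 2.50. Bond by bond, C4-C2 stands at 37% of its change in bond order. In the same measure, C8-C7 stands at 34% of its change in bond order. The two forming bonds have made 35% of their change in bond order on average. The blind forecast that the transition state would be central does not hold: the saddle point is early.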